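`C[C@@H:1]1[CH2:5][C:8]([N+](=O)[O-])=[N:9]1>>C/[CH:1]=[N:9]/[C:8]([N+](=O)[O-])=[CH2:5]`

`C[C@@H:1]1[CH2:5][C:8](c2c(F)c(F)c(F)c(F)c2F)=[N:9]1>>C/[CH:1]=[N:9]/[C:8](c1c(F)c(F)c(F)c(F)c1F)=[CH2:5]`

Read from left to right, both reactions drawn here are of one class: each is a four-electron ring opening of a 1-azetine.

The two structures differ in the group on C8: the nitro member carries a nitro group there, bound through its nitrogen, and the pentafluorophenyl member carries a benzene ring with five fluorines, bound through a ring carbon. The remainder of the two molecules is identical. The nitro group is drawn with a formal positive charge on its nitrogen and a formal negative charge on one oxygen. Each reactant is an azetine, a four-membered ring of three carbons and one nitrogen. Going round the ring, C1 bears a methyl group and a hydrogen and is a stereocentre, C5 is a methylene, C8 is doubly bonded to N9, and N9 closes the ring back to C1. In both reactions C1-C5 breaks, and this is the one bond drawn as breaking. No bond appears between atoms that were unbonded in the reactant. C5-C8 rises to a double bond. N9-C1 rises to a double bond. C8-N9 drops to a single bond. The varied group sits on C8, which keeps its three neighbours, stands next to C5, an end of the breaking bond, and is shared by two of the bonds that change type. Each product is an open chain running C5, C8, N9, C1, with a terminal methylene at C5, the varied group on C8 and the methyl group on C1.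

One set of geometries, from the gas phase, serves both media; at 1.0 kcal/mol or less a gap counts as too close to call; the numbers compared are electronic energies at B3LYP-D3(BJ)/def2-SVP; the two barriers have the same kind of zero: the reactant at its lowest located minimum. In the gas phase, the nitro member has a barrier of 30.4 kcal/mol and the pentafluorophenyl member one of 32.6 kcal/mol; the gap is 2.2 kcal/mol, and the lower barrier is the nitro member's. In a conductor-like polarizable continuum model of toluene one finds a barrier of 30.1 kcal/mol for the nitro member and of 32.7 kcal/mol for the pentafluorophenyl member; the nitro member's is the lower by 2.6 kcal/mol. Set against the gas phase, the conductor-like model of toluene moves the nitro member's barrier by -0.3 kcal/mol and the pentafluorophenyl member's by +0.1 kcal/mol; with its sign, as the pentafluorophenyl member's barrier less the nitro member's, the gap reads +2.2 kcal/mol and then +2.6 kcal/mol: a move of 0.4 kcal/mol. With 399 pairs of 336 reactions of this class counted, the same change of medium moves a barrier by 0.2 kcal/mol in the median and a pair's gap by 0.2 kcal/mol, sizes without sign; eight of ten gaps move by 0.5 kcal/mol or less; where the gap is called in the gas phase, in 266 pairs, the order holds in the conductor-like model of toluene in 256, turns in none and is too close to call in 10; the count takes in this pair too. Should a further pair of this class come up, the gap in the conductor-like model of toluene is usually found within 0.5 kcal/mol of the gap in the gas phase; a barrier's own median move, 0.2 kcal/mol, does not exceed a gap's 0.2 kcal/mol; these numbers leave aside how near the continuum model comes to the truth. With 0.4 kcal/mol, the move of this pair's gap lies within the allowance of 0.5 kcal/mol; and the order stands: the lower barrier is the nitro member's in the gas phase and in the conductor-like model of toluene.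

How often such an estimate holds was counted on some computed cases of the class; for further cases it may hold less often.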